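Notes to self on a pair of hydrogen shifts. Start with the drawn structures. The hydroxymethyl member is `[H]/[O+:8]=[C-:5]/[CH:9](C)CO`, the methoxy member is `[H]/[O+:8]=[C-:5]/[CH:9](C)OC`. In both, C5 is the carbene carbon, bonded to the hydroxyl oxygen O8 on one side and to C9 on the other. C9 is saturated and carries H9, a methyl group and the group that varies. The whole step for the hydroxymethyl member is `[H]/[O+:8]=[C-:5]/[CH:9](C)CO>>C/[C:9](CO)=[CH:5]/[OH:8]`. C9-H9 breaks and C5-H9 forms, and the product is an enol. The three atoms C5, C9 and H9 make up the ring at the transition state, with O8 outside it.

What is changed sits directly on C9, an atom that gives up a bond. In the methoxy member an oxygen is attached straight to C9. In the hydroxymethyl member a methylene group stands between C9 and the oxygen.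

The forecaster reasoned that H9 would travel with hydride-like character toward the partly empty orbital on C5. It reasoned that positive charge would then build up on C9. An oxygen lone pair right on C9 should be able to donate into the emptying orbital and stabilise the transition state. The forecaster thought that the oxygen one carbon away could act only inductively, which would make the charge on C9 somewhat harder to bear. It therefore expected the methoxy member to have the lower barrier, with a clear gap between the two.

Convention before any energy: energies are given in electronic energy at ωB97M-V/def2-TZVP//B3LYP-D3(BJ)/def2-SVP in the gas phase, unless something else is named, and a barrier is counted from the minimum at the reactant end of the path. On which member: the blind forecast that the methoxy member would have the lower barrier holds: the barrier in electronic energy above the minimum at the reactant end of the path at ωB97M-V/def2-TZVP//B3LYP-D3(BJ)/def2-SVP in the gas phase for the methoxy member, 15.1 kcal/mol, is lower than that for the hydroxymethyl member, 17.9 kcal/mol. From one member to the other, the barrier in electronic energy above the minimum at the reactant end of the path at ωB97M-V/def2-TZVP//B3LYP-D3(BJ)/def2-SVP in the gas phase of the methoxy member lies 2.8 kcal/mol below that of the hydroxymethyl member. As for the size of that difference, the blind forecast of 4.0 kcal/mol for the gap by which the methoxy member would lie below the other, both barriers taken in electronic energy above the minimum at the reactant end of the path at ωB97M-V/def2-TZVP//B3LYP-D3(BJ)/def2-SVP in the gas phase, came out 1.2 kcal/mol too large, which counts as a hit.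

Now each transition state in turn. The changed group stands on C9. The bond to ask about next is C9-H9, and the optimised structures say that C9-H9 at the transition state of the hydroxymethyl member, 1.36 Å, is longer than that bond at the transition state of the methoxy member, 1.32 Å. Within the hydroxymethyl member, C9-H9 at the transition state of the hydroxymethyl member, 1.36 Å, is longer than C5-H9, 1.31 Å. Within the methoxy member, C5-H9 at the transition state of the methoxy member, 1.39 Å, is longer than C9-H9, 1.32 Å.

For what comes next, by bond order is meant the Wiberg bond order in the IAO basis, by charge the IAO charge, at B3LYP-D3(BJ)/def2-SVP. In terms of progress, at the transition state of the hydroxymethyl member, C9-H9 and C5-H9 are about equally far along. On position along the path, the transition state is central in both members. Charges on the three ring atoms, member against member: on the carbon bearing the varied group, the charge on C9 at the transition state of the hydroxymethyl member, 0.00 e, is more negative than that at the transition state of the methoxy member, 0.17 e. For the migrating hydrogen, the charge on H9 at the transition state of the methoxy member, 0.17 e, is more negative than that at the transition state of the hydroxymethyl member, 0.20 e, and at the carbene carbon the charge on C5 at the transition state of the methoxy member, -0.19 e, is more negative than that at the transition state of the hydroxymethyl member, -0.16 e.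

Where the step ends: the reaction energy in electronic energy between the minima at the two ends of the path at ωB97M-V/def2-TZVP//B3LYP-D3(BJ)/def2-SVP in the gas phase for the hydroxymethyl member, -40.7 kcal/mol, and that for the methoxy member, -40.4 kcal/mol, are about the same.

And the length of the forming bond at the transition state? In this pair the lower barrier in electronic energy above the minimum at the reactant end of the path at ωB97M-V/def2-TZVP//B3LYP-D3(BJ)/def2-SVP in the gas phase goes with the longer C5-H9 distance at the transition state.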